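`c1cc(C2CC2)c[c:7]([N+:2]#[C-:8])c1`

Two bonds have to change in this step: C7-C8 forms and C7-N2 breaks. As drawn, from left to right, this step is a rearrangement of an isocyanide to a nitrile. The reactant is `c1cc(C2CC2)c[c:7]([N+:2]#[C-:8])c1`. Its ring carbon C7 carries N2, N2 is triply bonded to the terminal atom C8, and the drawn structure places a formal positive charge on N2 and a formal negative charge on C8. The product is `c1cc(C2CC2)c[c:7]([C:8]#[N:2])c1`. There C7 carries C8, C8 is triply bonded to the terminal atom N2, and no formal charge remains. N2 and C8 therefore stay attached to each other on both sides of the arrow; what moves is the attachment to the ring, which passes at C7 from one of these two atoms to the other. The six-membered ring also bears a three-membered carbon ring, meta to the group that reacts. Neither ring has a bond among those that change.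

To follow the two changing bonds, each distance below comes with a bond order, and the bond orders are of Wiberg's kind, in the IAO basis and the charges are IAO charges. What is open can be put as questions. How high is the barrier? Where along the stretch in which the bonds change does the transition state lie? How do the lengths and bond orders of the two bonds stand there? Do C7-C8 and C7-N2 change together, or one after the other? How many stages does the path have? And what is the reaction energy between the two ends of the path?

Energies now enter the account, and barriers are counted from the minimum at the reactant end of the path; unless something else is named they are given in electronic energy, in the gas phase, at B3LYP-D3(BJ)/def2-SVP. The three atoms to watch are C7, C8 and N2, and the quantities to read at each stop are the distances from C7 to C8 and from C7 to N2. At each stop the two bond orders can be set side by side, as can the two lengths. On the computed path, at 23% of the stretch of the path in which the bonds change the electronic energy at B3LYP-D3(BJ)/def2-SVP in the gas phase is 30.4 kcal/mol above the minimum at the reactant end of the path, with C7-C8 at 2.05 Å (bond order 0.17), C7-N2 at 1.48 Å (0.87).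

The next thing to look at is the top of the climb, where the same two distances can be read at the saddle point. The transition state comes at 63% of the stretch of the path in which the bonds change, and judged by how far the bond changes have come, the transition state is late. At 63% of the stretch of the path in which the bonds change the electronic energy at B3LYP-D3(BJ)/def2-SVP in the gas phase is 42.1 kcal/mol above the minimum at the reactant end of the path, with C7-C8 at 1.64 Å (bond order 0.69), C7-N2 at 1.79 Å (0.44). In the calculation the step has a barrier in electronic energy above the minimum at the reactant end of the path at B3LYP-D3(BJ)/def2-SVP in the gas phase that comes to 42.1 kcal/mol. Beside it stands a barrier in electronic energy above the minimum at the reactant end of the path at ωB97M-V/def2-TZVP//B3LYP-D3(BJ)/def2-SVP in the gas phase that comes to 37.1 kcal/mol.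

The order of the two bond changes comes next. C7-C8 reaches half of its change at 54% of the stretch of the path in which the bonds change. C7-N2 reaches half of its change at 57% of that stretch.

Does the path pass through more than one stage? The path has a single stage.

Beyond the saddle point, the distances from C7 to C8 and from C7 to N2 are again the things to look at. Then at 98% of the stretch of the path in which the bonds change the electronic energy at B3LYP-D3(BJ)/def2-SVP in the gas phase is 22.0 kcal/mol above the minimum at the reactant end of the path, with C7-C8 at 1.49 Å (bond order 0.99), C7-N2 at 2.21 Å (0.05). At 98% of that stretch the path is not yet at its end: the energy there lies 41.2 kcal/mol above the minimum at the product end of the path. The calculation gives a -19.2 kcal/mol reaction energy in electronic energy between the minima at the two ends of the path at B3LYP-D3(BJ)/def2-SVP in the gas phase.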